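Let us stand at the reactant end of the path and simply read the drawing. We have `C=[CH:9][N@@H+:1](O)[O-:7]`, and we want to arrive at `C=[CH:9][O:7][NH:1]O`. In the reactant, N1 carries four things: a hydrogen, a hydroxyl group, the oxide oxygen O7 and the vinyl carbon C9. N1 is drawn with a positive formal charge and O7 with a negative one. In the product, C9 sits on O7, and N1 keeps its hydrogen, its hydroxyl group and O7; the formal charges are gone.

So the bookkeeping is short. C9-O7 forms. N1-C9 breaks. The vinyl group moves from nitrogen to the neighbouring oxygen, and the reacting atoms N1, O7 and C9 make a ring of three atoms at the transition state.

What do we want to know as we walk along? Where do the atoms stand when the bond changes set in, and what is the energy there? How high is the top of the path? Do the two bonds change side by side, or one after the other? And what does the molecule look like at the far end of the stretch?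

We need two conventions on the board. For anything we say about bonding, the charges are IAO charges and the bond orders are of Wiberg's kind, in the IAO basis. For the energies, barriers are counted from the minimum at the reactant end of the path; unless something else is named they are given in electronic energy, in the gas phase, at B3LYP-D3(BJ)/def2-SVP.

Now we look at the triangle itself, at the distance between C9 and O7 and at the bond that holds the vinyl carbon on nitrogen. In the calculation, 1% into the stretch of the path in which the bonds change, the electronic energy at B3LYP-D3(BJ)/def2-SVP in the gas phase stands at 29.7 kcal/mol above the minimum at the reactant end of the path; C9-O7 is 1.92 Å long (bond order 0.19), N1-C9 is 1.44 Å long (0.93).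

Next we ask about the summit. How high does it stand? The computed path has a 41.6 kcal/mol barrier in electronic energy above the minimum at the reactant end of the path at B3LYP-D3(BJ)/def2-SVP in the gas phase. On the same geometries, the second treatment yields a 39.8 kcal/mol barrier in electronic energy above the minimum at the reactant end of the path at ωB97M-V/def2-TZVP//B3LYP-D3(BJ)/def2-SVP in the gas phase.

Where along the stretch does that summit lie? We find that the transition state lies at 28% of the stretch of the path in which the bonds change.

Then the question of sequence. Two bonds share the carbon C9, one to be made and one to be given up. Which of them moves on while the other waits? As for the sequence, along the path N1-C9 lags behind C9-O7.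

Finally we go to the product end and look at the same two distances once again, the one from C9 to O7 and the one from C9 to N1, and at the energy that remains. At that end, 98% into the stretch of the path in which the bonds change, the electronic energy at B3LYP-D3(BJ)/def2-SVP in the gas phase stands at 1.3 kcal/mol above the minimum at the reactant end of the path; C9-O7 is 1.39 Å long (bond order 0.99), N1-C9 is 2.04 Å long (0.05).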